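`CCC(CC)[S@@H+:3][SiH2-:4]`

Two bonds first: S3-H3 and Si4-H3, in `CCC(CC)[S@@H+:3][SiH2-:4]>>CCC(CC)[S:3][SiH3:4]`. S3-H3 breaks. Si4-H3 forms. H3 moves from sulfur to the neighbouring silicon, and nothing else is drawn as made or broken. S3 and Si4 are joined on both sides of the arrow. On the left, S3 carries a formal plus charge and Si4 a formal minus charge. On the right, both charges are gone: S3 is a neutral sulfur with two single bonds, and Si4 holds three hydrogens. The carbon on S3 with its two ethyl groups is the same in both structures.

As drawn, from left to right, this step is a shift of a hydrogen from sulfur to silicon in the Lewis adduct of a silylene with a single thiol molecule, the second half of the insertion into the S-H bond, computed in the gas phase.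

What do I want to know? How high is the saddle point between these two minima? From where is that height counted? Does it stay one number when the level changes? And where does the step end? I take these in turn and settle each one before the next.

I need a convention before any number. Unless something else is named, an energy here is an electronic energy at ωB97M-V/def2-TZVP on geometries from B3LYP-D3(BJ)/def2-SVP in the gas phase and a barrier is counted from the reactant at its lowest located minimum. The calculation puts the passage of H3 at a barrier of 20.0 kcal/mol in electronic energy above the reactant at its lowest located minimum at ωB97M-V/def2-TZVP//B3LYP-D3(BJ)/def2-SVP in the gas phase.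

That is one number for one saddle point. I commit to it as my reference and go on. Now I keep the three optimised structures and change only how their energies are evaluated.

On the geometries optimised at B3LYP-D3(BJ)/def2-SVP, the saddle point's and those of the minima on both sides, the barrier in electronic energy above the reactant at its lowest located minimum in the gas phase comes to 16.3 kcal/mol at B3LYP-D3(BJ)/def2-SVP, 17.2 kcal/mol at B3LYP/6-31G(d), 18.5 kcal/mol at B3LYP-D3(BJ)/6-31G(d) and 20.0 kcal/mol at ωB97M-V/def2-TZVP. I take the level of the geometries as my base and make the comparisons one at a time. First, going from B3LYP-D3(BJ)/def2-SVP to B3LYP/6-31G(d)//B3LYP-D3(BJ)/def2-SVP, in electronic energy in the gas phase, moves the barrier, counted from the reactant at its lowest located minimum, by 0.9 kcal/mol: the two values count as about the same. Second, going from B3LYP-D3(BJ)/def2-SVP to B3LYP-D3(BJ)/6-31G(d)//B3LYP-D3(BJ)/def2-SVP, in electronic energy in the gas phase, raises the barrier, counted from the reactant at its lowest located minimum, by 2.2 kcal/mol.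

That covers the barrier. Now the far end of the path, where the former H3 sits on Si4 and S3 has lost it.

The step shows a -44.3 kcal/mol reaction energy in electronic energy between the minima at the two ends of the path at B3LYP-D3(BJ)/def2-SVP in the gas phase. The step ends with a -45.5 kcal/mol reaction energy in electronic energy between the minima at the two ends of the path at ωB97M-V/def2-TZVP//B3LYP-D3(BJ)/def2-SVP in the gas phase.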